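Groups on the reacting atoms, straight off the drawing: `FC(F)(F)[C:5]([O:3][CH2:7][C:2](Cl)=[CH2:6])=[NH:8]>>FC(F)(F)[C:5](=[O:3])[NH:8][CH2:6][C:2](Cl)=[CH2:7]`. As drawn, from left to right, this step is a [3,3]-sigmatropic rearrangement of an allylic imidate to an amide (the Overman type). C5, the carbon between O3 and N8, carries a trifluoromethyl group, a double bond to N8, which bears one hydrogen, and a single bond to O3. O3 is joined to the methylene carbon C7. C2, the middle carbon of the unit C7, C2, C6, bears chlorine, is singly bonded to C7 and doubly bonded to the terminal methylene carbon C6. On the right stands the amide. N8-C6 forms, joining the two ends of the chain, and O3-C7 breaks. C5-O3 rises to a double bond and N8-C5 drops to a single bond. In the amide, C5 is the carbonyl carbon and N8 is the nitrogen, now bonded to C6. C7-C2 rises to a double bond and C2-C6 drops to a single bond, with C7 as the terminal methylene carbon on the right. At the saddle point the reacting atoms form a ring of six atoms, a chair. The level is B3LYP-D3(BJ)/def2-SVP throughout, and the kind of energy is electronic; nothing was optimised in a solvent model: the gas-phase geometries are kept, and the energy in such a model is computed on them as they are; barriers are heights above the reactant at its lowest located minimum. In the gas phase this step's barrier is 35.0 kcal/mol; in a conductor-like polarizable continuum model of toluene it is 33.2 kcal/mol; that makes a shift of -1.8 kcal/mol. Among the steps counted for the class, 395 in all, a median shift of -1.0 kcal/mol is found, and a span of -1.7 kcal/mol to -0.2 kcal/mol for eight of ten; this step is one of the counted; it lies below that span. With a further step of the class in view, to get the barrier in the conductor-like model of toluene, take 1.0 kcal/mol off the one in the gas phase, plus or minus 0.8 kcal/mol (so far does the span reach from its median); no error of a continuum model is in that margin, only the spread of the shift; more than half of the median shift is margin here (0.8 kcal/mol of 1.0 kcal/mol): the direction carries to a further step, the size much less so. On the present step 35.0 kcal/mol less 1.0 kcal/mol comes out at 34.0 kcal/mol, while the conductor-like model of toluene gives 33.2 kcal/mol, so that 0.8 kcal/mol lies between the two, inside the margin; had nothing been taken off, 1.8 kcal/mol would lie between the two; the margin goes by the span's longer side, so a step past the end that lies nearer the median may still be inside it.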